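I start with what stays the same on both sides: the five-membered lactam fused to the aryl ring, the isoxazole with its acetamide, and the cyclopropylethyl group on the lactam nitrogen. The bipyridine and the methoxide also stay on the metal.

`CC(=O)N(C)c1cc(-c2cc3c([c:1]([Br:4])c2)C(=O)N([C@@H](C)C2CC2)C3)on1.[Cu:2]<-1(<-[n]2c(-c3[n]1ccc(C(C)(C)C)c3)cc(cc2)C(C)(C)C)[O:3]C>>[Cu:2]<-1([Br:4])(<-[n]2ccc(cc2-c2cc(cc[n]12)C(C)(C)C)C(C)(C)C)([O:3]C)[c:1]1c2C(N([C@H](C3CC3)C)Cc2cc(c1)-c1cc(N(C(C)=O)C)no1)=O`

Energies and structures were produced by OrbMol v2, a neural network potential. My first look goes to C1, the aryl carbon that carries Br4, beside the ring carbon holding the lactam carbonyl. What sits on the metal? At the start Cu2 carries di-tert-butylbipyridine and methoxide. Arrows in the drawing mark ligands that give both electrons of the bond. At the start the two molecules make up one complex. At the start the aryl halide lies beside the complex and is not bound to Cu2, so the barrier holds its whole approach. The step is an oxidative addition of an aryl halide to a neutral copper complex. As the drawing has it, Cu2-C1 and Cu2-Br4 form, and C1-Br4 breaks. This is a single step of the cycle, from a complex taken as formed. The complex was treated as a singlet throughout. After the step, I find C1, Br4, O3 and the bipyridine nitrogens all on Cu2.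

The forecaster had the structures, the type of step, the method and a remark on the start, but no number. The forecaster judged the metal a low-coordinate, electron-rich centre, fed by two neutral pyridine nitrogens and the strongly donating methoxide at O3, yet it reasoned that copper here gives up electrons reluctantly, which made insertion into C1-Br4 costly. It expected the aryl ring to help only modestly, with the lactam carbonyl beside C1 and the electron-poor isoxazole withdrawing density, lowering the carbon-bromine antibonding orbital and stabilising charge building on C1. It treated the remote acetamide and the cyclopropylethyl group mainly as spectators, though it allowed that dispersion contact at the start might add a little to the barrier. It expected a three-centred saddle point of somewhat late character, with the copper-carbon bond already almost formed and the carbon-bromine bond clearly stretched. It reasoned that the end form was a crowded five-coordinate species with a high-energy metal centre, whose new bonds to aryl and bromide only partly repaid the broken bond. It also judged that charge separation found no relief in the gas phase, and it committed to a clearly uphill step.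

Now I turn to the calculation. OrbMol v2 approximates ωB97M-V/def2-TZVPD, and a small network taught at that level on like steps corrected its electronic energies. Zero-point energy is left out of the electronic energies. Counting starts at the starting form, with gas-phase electronic energy. I read an activation barrier of 26.6 kcal/mol. The barrier counts from one conformer and arrangement of the partners, and a lower one may exist. The step ends 12.7 kcal/mol above its start.

Now the geometry. At the transition state C1-Br4 stands at 2.17 Å; it is 1.89 Å before the step and 2.93 Å after the step. At the saddle point Cu2-C1 is 2.00 Å, after the step 1.87 Å. Cu2-Br4 goes from 2.38 Å at the transition state to 2.31 Å after the step. Cu2-O3 is 1.93 Å at the saddle and 1.84 Å after the step. Then I check the angles at the metal. The angle C1-Cu2-Br4 passes from 59° at the saddle point to 89° after the step, and the angle O3-Cu2-C1 is 91° in the transition state and 84° after the step.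

Last, I set the forecast against these values. On the barrier the forecaster offered 29.0 kcal/mol, which is 2.4 kcal/mol too high. For end minus start the guess was 11.0 kcal/mol, 1.7 kcal/mol too low. For Cu2-C1 in the transition state the guess, 2.00 Å, equals what was computed. For C1-Br4 in the transition state the guess was 2.25 Å, 0.08 Å too long. Copper holds one nitrogen of the chelating ligand only loosely at the end of this step.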